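The forecaster saw two drawn molecules, the product, the bonds that change, and the method to be used. No energy, no length and no bond order of the optimised structures was in view.

What do the drawings show? The reaction is `N[O:6][CH3:9].C/[CH:8]=[CH:3]\C>>C[CH:8]([C@@H:3](C)[O:6]N)[CH3:9]`. To name the two molecules, partner A is `[CH3:9][O:6]N`, which bears O6 and C9, and partner B is `C/[CH:8]=[CH:3]\C`, which bears C3 and C8. The methyl carbon C9 is bonded to O6, and O6 bears an amino group. C3 and C8 are the two carbons of the double bond, each with a methyl group and a hydrogen. In the product C9 is attached to C8 and O6 to C3. So C9-C8 forms, O6-C3 forms, and C9-O6 breaks, while C3-C8 drops to a single bond. The four reacting atoms C9, O6, C3 and C8 make up a ring of four atoms at the saddle point.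

How high should the climb be? The forecaster reasoned that a single bond handed across a double bond within so small a ring would be electronically disfavoured. It reasoned that a migrating methyl carbon would have to bridge oxygen and carbon with two partial bonds at once, and that carbon should support such partial bonds poorly. The amino group on oxygen was expected to offer no real help. The forecaster concluded that the barrier should stand above what ordinary cycloadditions ask.

What should the saddle point look like? The forecaster pictured the new carbon-carbon contact as long and only partly made. The old carbon-oxygen bond was expected to be stretched beyond its normal length without being gone. With breaking and forming both thought to be about midway, the forecaster judged that the transition state would be central.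

Now to the geometry of the optimised structures. The bond that has to go comes up for inspection at the outset, and the reactant minimum has C9-O6 measuring 1.41 Å at the reactant end of the path. The saddle point shows C9-O6 measuring 2.04 Å at the transition state. On that stretch, the forecast of 1.95 Å for C9-O6 is 0.09 Å shorter than the calculated value and counts as a hit.

The other bond at the methyl carbon is the new one to the alkene. The optimised saddle point has C9-C8 measuring 2.31 Å, and in the product one finds C9-C8 measuring 1.53 Å at the product end of the path. The blind forecast of 2.15 Å for C9-C8 at the transition state is 0.16 Å shorter than the calculated value.

The oxygen end of the ring remains. There the computed structure has O6-C3 measuring 1.93 Å, and O6-C3 at the transition state, 1.93 Å, is shorter than C9-O6, 2.04 Å. The curvature at this point yields a single imaginary frequency of 561i cm-1, and C9-C8 makes up 62% of the stretching of the three forming and breaking bonds in the imaginary mode.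

How far have the bonds come? A convention is needed for that: charges are IAO charges and bond orders are Wiberg bond orders in the IAO basis, at B3LYP-D3(BJ)/def2-SVP. In these terms C9-O6 stands at 56% of its change in bond order at the transition state. For the two new bonds, C9-C8 stands at 42% of its change in bond order, and O6-C3 stands at 42% of its change in bond order. The alkene bond itself shows a bond order of 1.42 for C3-C8. Over the ring as a whole, on average the three forming and breaking bonds stand at 47% of their change in bond order, and the analysis assigns a synchronicity of 0.90 at the transition state. Regarding the place of the saddle point on the path, the blind forecast that the transition state would be central holds: the transition state is central.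

What does it cost to reach this shape? For the energies, the level is M06-2X/def2-TZVP//B3LYP-D3(BJ)/def2-SVP in the gas phase and the energies are given in electronic energy, unless something else is named; a barrier is counted from the complex of the two partners. The climb can be split between the two molecules: the 67.3 kcal/mol of electronic energy to distort partner A, the 8.7 kcal/mol of electronic energy to distort partner B and the electronic interaction energy of -7.8 kcal/mol between them add up to the barrier of 68.2 kcal/mol in electronic energy above the separated molecules at B3LYP-D3(BJ)/def2-SVP in the gas phase.

The end of the path is the next question. Across the whole step the calculation finds a reaction energy in electronic energy between the minima at the two ends of the path at M06-2X/def2-TZVP//B3LYP-D3(BJ)/def2-SVP in the gas phase that comes to -23.9 kcal/mol.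

That leaves the height of the saddle point. The result is a barrier of 81.7 kcal/mol in electronic energy above the complex of the two partners at M06-2X/def2-TZVP//B3LYP-D3(BJ)/def2-SVP in the gas phase. The blind forecast of 62.0 kcal/mol for the barrier in electronic energy above the complex of the two partners at M06-2X/def2-TZVP//B3LYP-D3(BJ)/def2-SVP in the gas phase lies 19.7 kcal/mol under the calculated value.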